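`N#CC[C:6]1=[CH:5][CH2:9][N:3]=[N:8][C@H:1]1c1ccccc1>>N#CC/[C:6]([CH:5]=[CH2:9])=[CH:1]\c1ccccc1.[N:3]#[N:8]`

`Cl[C:6]1=[CH:5][CH2:9][N:3]=[N:8][C@@H:1]1c1ccccc1>>Cl/[C:6]([CH:5]=[CH2:9])=[CH:1]\c1ccccc1.[N:3]#[N:8]`

Read from left to right, both reactions drawn here are of one class: each is a retro-Diels-Alder loss of dinitrogen from a 3,6-dihydropyridazine to a diene.

The two reactants differ at one position: C6 carries a cyanomethyl group in the cyanomethyl member and a chlorine atom in the chloro member. Each reactant is a six-membered ring of four carbons and two nitrogens, read around as C1, C6, C5, C9, N3, N8. The ring holds a carbon-carbon double bond between C5 and C6 and a nitrogen-nitrogen double bond between N3 and N8. C1 bears one hydrogen and a phenyl group, and C9 is a ring methylene carbon. In both members C9-N3 and C1-N8 break, which opens the ring and releases the two nitrogen atoms. N8-N3 rises to a triple bond. C9-C5 rises to a double bond, C6-C1 rises to a double bond, and C5-C6 drops to a single bond. C6 is bonded directly to C1, an atom at one of the two breaking bonds, and C6 is itself the end of neither breaking bond. The link from C6 to the varied group is drawn alike on both sides of the arrow. In the cyanomethyl member a methylene carbon joins C6 to the cyano group; in the chloro member the chlorine is attached to C6 directly. The products are dinitrogen and an open-chain diene: C9 is its terminal methylene, C6 keeps the varied group, and C1 keeps the phenyl group.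

A gap is called only where it is larger than 1.0 kcal/mol; one set of geometries, from B3LYP-D3(BJ)/def2-SVP, serves both kinds of energy, and the harmonic frequencies come from there too; the zero of both barriers is the reactant at its lowest located minimum; the barriers are given at B3LYP-D3(BJ)/def2-SVP, in the gas phase, all of them; for the free energies every molecule counts as an ideal gas at 1 atm and 298.15 K.

The cyanomethyl member comes to a barrier of 8.5 kcal/mol in electronic energy, the chloro member to one of 7.5 kcal/mol: the two lie 1.0 kcal/mol apart, too close to call.

The barriers in free energy are 6.8 kcal/mol for the cyanomethyl member and 5.7 kcal/mol for the chloro member; the gap is 1.1 kcal/mol, and the lower barrier is the chloro member's.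

Going from electronic energy to free energy, the barrier of the cyanomethyl member moves by -1.7 kcal/mol, that of the chloro member by -1.8 kcal/mol: the gap (the chloro member's barrier less the cyanomethyl member's) goes from -1.0 kcal/mol to -1.1 kcal/mol and so moves by 0.1 kcal/mol.

Taking the counted pairs of the class together, 315 pairs of 253 reactions, by size, the median move is 1.8 kcal/mol for a barrier and 0.4 kcal/mol for a gap, and eight gaps of ten move by 0.7 kcal/mol or less; the order that is called in electronic energy, in 144 pairs, stands in free energy in 120, is turned round in none and is too close to call in 24; this pair is among those counted.

As for a further pair of this class, the gap in free energy is estimated as the gap in electronic energy, plus or minus 0.7 kcal/mol in eight cases of ten; a single barrier is another matter: its median move, 1.8 kcal/mol, is at least twice the gap's, 0.4 kcal/mol; these numbers are on the change of the kind of energy alone, not on how true the harmonic treatment is.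

This pair's own move of the gap, 0.1 kcal/mol, lies within the 0.7 kcal/mol that covers eight cases of ten; the order of the two is too close to call in electronic energy and called in free energy, with the chloro member the lower.

How often such an estimate holds was counted on some computed cases of the class; for further cases it may hold less often.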